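The forecaster saw the two reactants, `[H]/N=C\C` and `C=C(C)NN`, the two products, `[H]/N=C(\C)C(=C)C` and `NN`, and the list of bonds that change. It saw no geometry of the saddle point and no energy. With its labels the step is `[H]/N=[CH:6]\C.C=[C:7](C)[NH:3]N>>[H]/N=[C:6](\C)[C:7](=C)C.N[NH2:3]`. As drawn, C6 is the imine carbon and carries H6 and a methyl group. C7 is the vinylic carbon that carries N3, and N3 carries the second nitrogen of the hydrazine unit. Between the reactants and the products, C7-C6 forms and N3-H6 forms, while C6-H6 breaks and N3-C7 breaks. The four reacting atoms form a ring of four atoms at the transition state.

The forecaster reasoned that a hydrogen bridging carbon and nitrogen in so small a ring would be electronically unfavourable. It thought that the bond from a trigonal imine carbon to its hydrogen should be hard to break. In the forecaster's view the bond between C7 and N3 should not be especially weak either. From these points the forecaster concluded that the barrier would be of the size it thought typical for a four-centre transfer of a hydrogen from carbon. The forecaster argued that the new conjugation in the product should keep the two sides close in energy. With such a balance and an even pattern of breaking and forming, the forecaster expected a central transition state. It pictured C6-H6 as stretched beyond its normal length, and it pictured C7-C6 as partly formed.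

The saddle point and the energies are the RGD1 data set's: electronic energies at B3LYP-D3/TZVP in the gas phase, each side as the set optimised it, each molecule on its own. The set assigned the saddle point to this reaction with a trained classifier and reports no path followed from it at a DFT level. Bond orders (Wiberg, IAO basis) and IAO charges are ours, at B3LYP-D3(BJ)/def2-SVP on the set's geometries.

The geometry comes before the energies. Between the two carbon atoms, the optimised saddle point has a C7-C6 distance of 2.39 Å at the transition state, with a bond order of 0.24 for C7-C6. On this distance, the forecast of 2.10 Å for C7-C6 came out 0.29 Å too short. For the imine carbon and its hydrogen, the same structure shows a C6-H6 distance of 2.22 Å and a bond order of 0.05 for C6-H6. The forecast of 1.35 Å for C6-H6 came out 0.87 Å too short. The two bonds at N3 complete the ring, where the calculation finds an N3-H6 distance of 1.03 Å and an N3-C7 distance of 1.51 Å.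

The bond orders say how far each bond has come. For the pair at H6, C6-H6 has made 94% of its change in bond order, and N3-H6 has made 86% of its change in bond order. For the pair at C7, C7-C6 has made 24% of its change in bond order, and N3-C7 has made 23% of its change in bond order. Over the whole ring, on average the four forming and breaking bonds stand at 57% of their change in bond order. Concerning the position of the saddle point, the blind forecast that the transition state would be central holds: the transition state is central.

The energies remain. The balance between the two sides is a reaction energy that comes to -4.3 kcal/mol. The way back has a 69.7 kcal/mol reverse barrier above the separate products. In the forward direction the computed result is a 65.4 kcal/mol barrier above the separate reactants. As to that height, the blind forecast of 60.0 kcal/mol for the barrier came out 5.4 kcal/mol too low.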